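Which bonds change in `C/[N+:4]([CH2-:8])=[CH:5]/[C:2](C)=O.[CH:7]#[CH:3]>>C[N:4]1[CH2:8][CH:3]=[CH:7][C@@H:5]1[C:2](C)=O`, and what barrier do two kinds of calculation give for this step? The step drawn here, read from left to right, is a 1,3-dipolar cycloaddition of an azomethine ylide to an alkyne. Two bonds have to be made, C5-C7 and C8-C3, and none has to be broken. In the ylide `[CH2-:8]/[N+:4](C)=[CH:5]\[C:2](C)=O`, N4 bears the positive charge and a methyl group and is doubly bonded to C5. C8 is a methylene carbon with the negative charge, singly bonded to N4. C5 bears one hydrogen and an acetyl group, attached through its carbonyl carbon C2. Acetylene `[CH:7]#[CH:3]` brings C7 and C3, joined by a triple bond and each bearing one hydrogen. The product `C[C:2](=O)[C@H:5]1[CH:7]=[CH:3][CH2:8][N:4]1C` has a new five-membered ring of N4, C5, C7, C3 and C8, in which C7-C3 is a double bond, N4-C5 is a single bond, N4 is neutral and C5 is a stereocentre. Both barriers are electronic energies in the gas phase, counted from the separated molecules, on geometries from B3LYP-D3(BJ)/def2-SVP. +3.0 kcal/mol: by so much this step's barrier moves from B3LYP-D3(BJ)/def2-SVP, 2.9 kcal/mol, to ωB97M-V/def2-TZVP, 5.9 kcal/mol. In its class the 209 steps computed alike have a median move of +2.8 kcal/mol; eight of ten of those steps lie between +1.9 kcal/mol and +3.7 kcal/mol: this step lies inside that span. For a next step of this class computed alike, add the class's median to its barrier at B3LYP-D3(BJ)/def2-SVP and allow 0.9 kcal/mol either way for the barrier at ωB97M-V/def2-TZVP: among the steps counted the allowance covered eight of ten or more. By themselves this step's two barriers differ by 3.0 kcal/mol; once the median is added the distance is 0.2 kcal/mol (the sum: 5.7 kcal/mol): within the allowance. This step is one of the 209 steps counted.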